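Which groups sit at the reacting atoms of `COC(=O)C[N+:2](=[CH2:1])[O-:5].C[Se][CH:9]=[CH2:3]>>COC(=O)C[N:2]1[CH2:1][C@H:9]([Se]C)[CH2:3][O:5]1`? C1 is a bare methylene end on N2, and O5 is the oxygen on that same nitrogen. N2 also bears a methylene joined to the ester group. On the other partner, C9 bears the methylseleno group and C3 is a bare methylene end.

The step drawn here, read from left to right, is a 1,3-dipolar cycloaddition of a nitrone to an alkene.

Which bonds change? C1-C9 forms and O5-C3 forms. C1-N2 drops to a single bond, and C9-C3 drops to a single bond. The product holds a five-membered ring of C1, N2, O5, C3 and C9.

What might one expect from these structures? The forecaster judged the nitrone compact and reactive. The forecaster reasoned that the methylseleno group was a soft donor that raised the electron density on C3. It reasoned that the natural pairing would put O5 on C9. The forecaster expected the drawn pairing of O5 with C3 to suit the orbital coefficients less well. That pairing should give a barrier above that of the other regioisomer. The forecaster reasoned that trading two pi bonds for two sigma bonds would be strongly downhill. It expected the closed ring and the weak nitrogen-oxygen bond to temper that release.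

How high is the barrier? The setting, unless another is named: electronic energy, ωB97M-V/def2-TZVP//B3LYP-D3(BJ)/def2-SVP, the gas phase, with a barrier measured from the separated molecules. The saddle point stands at a 10.8 kcal/mol barrier in electronic energy above the separated molecules at ωB97M-V/def2-TZVP//B3LYP-D3(BJ)/def2-SVP in the gas phase. The blind forecast of 15.5 kcal/mol for the barrier in electronic energy above the separated molecules at ωB97M-V/def2-TZVP//B3LYP-D3(BJ)/def2-SVP in the gas phase turned out 4.7 kcal/mol too high.

What does the kind of energy do to that figure? Zero-point energy comes in with a 12.0 kcal/mol barrier in electronic energy with zero-point energy above the separated molecules at ωB97M-V/def2-TZVP//B3LYP-D3(BJ)/def2-SVP in the gas phase.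

The enthalpy of activation is the heat content of the saddle point minus that of the separated molecules, with zero-point and thermal energy included. The calculation arrives at an 11.6 kcal/mol barrier in enthalpy above the separated molecules at ωB97M-V/def2-TZVP//B3LYP-D3(BJ)/def2-SVP in the gas phase.

Free energy is the next kind, with a 24.5 kcal/mol barrier in free energy (harmonic, 1 atm) above the separated molecules at ωB97M-V/def2-TZVP//B3LYP-D3(BJ)/def2-SVP in the gas phase. The treatment of low modes gives a 25.6 kcal/mol barrier in free energy (low modes after Grimme, 1 atm) above the separated molecules at ωB97M-V/def2-TZVP//B3LYP-D3(BJ)/def2-SVP in the gas phase. The other standard state gives a 22.6 kcal/mol barrier in free energy (harmonic, 1 M) above the separated molecules at ωB97M-V/def2-TZVP//B3LYP-D3(BJ)/def2-SVP in the gas phase and a 23.7 kcal/mol barrier in free energy (low modes after Grimme, 1 M) above the separated molecules at ωB97M-V/def2-TZVP//B3LYP-D3(BJ)/def2-SVP in the gas phase.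

What do other levels make of the same geometries? Level after level on the same structures (the saddle point and the minima on both sides, from B3LYP-D3(BJ)/def2-SVP), the barrier in electronic energy above the separated molecules in the gas phase reads 5.5 kcal/mol at B3LYP-D3(BJ)/def2-SVP, 10.4 kcal/mol at B3LYP-D3(BJ)/def2-TZVP, 8.4 kcal/mol at ωB97X-D/def2-SVP, 13.1 kcal/mol at ωB97X-D/def2-TZVP and 10.8 kcal/mol at ωB97M-V/def2-TZVP.

Each change can also be taken on its own. The basis set alone: in electronic energy in the gas phase, the change from B3LYP-D3(BJ)/def2-SVP to B3LYP-D3(BJ)/def2-TZVP//B3LYP-D3(BJ)/def2-SVP raises the barrier, counted from the separated molecules, by 4.9 kcal/mol. The functional alone: in electronic energy in the gas phase, the change from B3LYP-D3(BJ)/def2-SVP to ωB97X-D/def2-SVP//B3LYP-D3(BJ)/def2-SVP raises the barrier, counted from the separated molecules, by 2.9 kcal/mol. Both at once: in electronic energy in the gas phase, the change from B3LYP-D3(BJ)/def2-SVP to ωB97X-D/def2-TZVP//B3LYP-D3(BJ)/def2-SVP raises the barrier, counted from the separated molecules, by 7.6 kcal/mol.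

Where does the step lead? The path ends with a reaction energy of -33.6 kcal/mol in electronic energy between the minima at the two ends of the path at ωB97M-V/def2-TZVP//B3LYP-D3(BJ)/def2-SVP in the gas phase. The geometry's own level has a reaction energy of -27.9 kcal/mol in electronic energy between the minima at the two ends of the path at B3LYP-D3(BJ)/def2-SVP in the gas phase. The separate molecules have a reaction energy of -34.7 kcal/mol in electronic energy between the separate, relaxed molecules of the two sides at ωB97M-V/def2-TZVP//B3LYP-D3(BJ)/def2-SVP in the gas phase. The blind forecast of -34.0 kcal/mol for the reaction energy in electronic energy between the separate, relaxed molecules of the two sides at ωB97M-V/def2-TZVP//B3LYP-D3(BJ)/def2-SVP in the gas phase turned out 0.7 kcal/mol too high, which counts as a hit.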